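One bond has to be made and one broken in `CN(C)c1c[c:7]([O:1][CH2:3][CH:5]=[CH2:2])[cH:10][cH:4][cH:8]1>>CN(C)C1=C[C:7](=[O:1])[C@H:10]([CH2:2][CH:5]=[CH2:3])[CH:4]=[CH:8]1`: C10-C2 forms and O1-C3 breaks. O1 is bonded to C3, the saturated end of the allyl chain, and C2 is the alkene end of that chain. C10 is a ring carbon bearing a hydrogen, and it stands next to C7, the ring carbon that bears O1.

What becomes of the chain between the two bonds? C5 stands in the middle of it, with C3 on one side and C2 on the other. C3-C5 rises to a double bond and C5-C2 drops to a single bond. The chain is therefore attached through C2 in the product, and C3 is now its methylene end. The allyl group has passed from O1 to C10 with its ends exchanged.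

What becomes of the ring? Its six carbons remain a six-membered ring, but the benzene ring of the reactant is gone. C7-O1 rises to a double bond, and C7 becomes a ketone carbon. C10-C7 and C10-C4 drop to single bonds, and C4-C8 rises to a double bond. C10 keeps its hydrogen and now carries the allyl group as well, so it is a stereocentre in the product as drawn. The dimethylamino group stays on its ring carbon, which stands opposite C10 and, in the product, has a double bond to the unlabelled ring carbon next to C7.

Where do these changes meet at the saddle point? Six of the eight labelled atoms, O1, C3, C5, C2, C10 and C7, form a ring there, and its shape is a boat. C4 and C8 stand outside that ring, and C4-C8 is a bond that changes outside it.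

How high does that saddle point stand?

Each number in a solvent rests on single points at the gas-phase geometries, in electronic energy at B3LYP-D3(BJ)/def2-SVP, and is set against the gas phase; the barrier is counted from the minimum at the reactant end of the path; up to 0.5 kcal/mol counts as about the same. The calculation gives the step a barrier of 35.7 kcal/mol in the gas phase.

The conductor-like model lowers the barrier by 2.3 kcal/mol in acetonitrile and lowers it by 1.2 kcal/mol in toluene. SMD lowers the barrier by 1.5 kcal/mol in acetonitrile and lowers it by 0.8 kcal/mol in toluene. Between the conductor-like model and SMD the barrier differs most for acetonitrile: by 0.8 kcal/mol, SMD's being the higher.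

The charges are IAO charges. As drawn, the labelled atoms are O1, the allyl carbons C3, C5 and C2, and the ring carbons C7, C10, C4 and C8, and at them C10-C2 forms, O1-C3 breaks, C7-O1, C3-C5 and C4-C8 rise to double bonds, and C10-C7, C5-C2 and C10-C4 drop to single bonds. At the transition state the labelled atoms bear 0.18 e more charge, signs aside, than at the reactant end of the path. In every 100 steps computed alike whose labelled atoms bear over 0.10 e more charge, signs aside, at the transition state, acetonitrile in the conductor-like model lowers the barrier in 64, raises it in 16 and leaves it about the same in 20: this step belongs to the 64 with the lower barrier; in SMD acetonitrile lowers this step's barrier.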